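`[O:6]=[CH2:7].C=C(C)[CH:5]([NH2:4])[CH2:3]C`

The bonds to make are C7-C3 and O6-H4, the bonds to break C3-C5 and H4-N4, in the reaction as drawn: `[O:6]=[CH2:7].C=C(C)[CH:5]([NH2:4])[CH2:3]C>>[H]/[N:4]=[CH:5]/C(=C)C.C[CH2:3][CH2:7][OH:6]`. Sorted by what happens to the bonds, this step stands with steps that start from two molecules, from a public data set, recomputed alike, in which likewise a carbon-carbon bond forms, a hydrogen-oxygen bond forms, a carbon-carbon bond breaks, a hydrogen-nitrogen bond breaks, a carbon-nitrogen single bond becomes a double bond and a carbon-oxygen double bond becomes a single bond. Of a structure only the changing bonds, and which of them have an atom in common, decide on membership; 10 non-hydrogen atoms is the largest member's size.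

What are the two molecules? One is formaldehyde, `[CH2:7]=[O:6]`, whose carbon C7 bears two hydrogens and a double bond to O6. The other is the primary amine `C=C(C)[CH:5]([NH2:4])[CH2:3]C`. Its C5 carries N4, one hydrogen, the ethyl group whose methylene carbon is C3, and an alkene carbon bearing a methyl group and a methylene end. N4 bears H4 and one further hydrogen.

What changes at the reacting atoms? H4 passes from N4 to O6, and C3 passes from C5 to C7. C5-N4 rises to a double bond, and C7-O6 drops to a single bond. At the saddle point the reacting atoms form a ring of six atoms.

What comes out? The products are the imine `[H]/[N:4]=[CH:5]/C(=C)C`, its N4 now bearing a hydrogen, and the alcohol `C[CH2:3][CH2:7][OH:6]`, with C7-C3 as its new bond and a hydroxyl group at O6.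

Geometries from B3LYP-D3(BJ)/def2-SVP; on them electronic energies in the gas phase, barriers from the separated molecules.

Between B3LYP/def2-SVP and B3LYP-D3(BJ)/def2-SVP this step's barrier moves by -6.5 kcal/mol: from 58.8 kcal/mol to 52.3 kcal/mol. In its class, 98 steps computed alike, the same change comes to -7.1 kcal/mol in the median and to between -8.4 kcal/mol and -5.4 kcal/mol in eight of ten: this step lies inside that span. Take the barrier at B3LYP/def2-SVP of a next step computed alike and add the median of its class; the barrier at B3LYP-D3(BJ)/def2-SVP should lie within 1.7 kcal/mol of that: eight of ten or more of the counted steps lay inside. Taken as it is, this step's barrier at B3LYP/def2-SVP misses the one at B3LYP-D3(BJ)/def2-SVP by 6.5 kcal/mol; adding the median gives 51.7 kcal/mol and leaves 0.6 kcal/mol: within the allowance. This step is itself among the 98 steps counted.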